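Question: which bonds does the step `COc1ccc([C:6](=[CH2:5])[CH2:9][O:3][C:4](OC)=[S:2])cc1>>COc1ccc([C:6]([CH2:5][S:2][C:4](OC)=[O:3])=[CH2:9])cc1` make and break, and what stands at each reacting atom on its two sides?

The step drawn here, read from left to right, is a [3,3] rearrangement of an O-allylic thiono compound to the S-allylic thiolo compound, drawn as one step.

S2-C5 has to form and O3-C9 has to break. The reactant is an alkene with C5 as its terminal methylene, doubly bonded to C6. C6 also carries a benzene ring, which has a methoxy group para to the point of attachment, and a second methylene, C9. C9 is bonded to O3, and O3 links C9 to C4, so this oxygen stands between two carbons. C4 is a thiocarbonyl carbon: it holds S2 by a double bond, and its third substituent is a methoxy group. S2 is bonded to C4 alone. In the reactant, the two atoms of the new bond are separated by the chain through C6, C9, O3 and C4.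

The product is also an alkene bearing the same aryl ring at C6. C9-C6 rises to a double bond, which makes C9 the terminal methylene of the product. C6-C5 drops to a single bond, and C5 is now a methylene between C6 and S2. S2-C4 drops to a single bond, so this sulfur stands between two carbons, C5 and C4. C4-O3 rises to a double bond, which makes C4 a carbonyl carbon bearing O3, S2 and the methoxy group. O3 is bonded to C4 alone.

The comparison is of electronic energies in the gas phase; each reaction energy is taken between the reactant and the product, each at its lowest located minimum; both levels are run on one set of geometries, from B3LYP-D3(BJ)/def2-SVP.

From B3LYP-D3(BJ)/def2-SVP to B3LYP-D3(BJ)/def2-TZVP this step's reaction energy goes from -15.1 kcal/mol to -17.7 kcal/mol: the reaction energy shifts by -2.6 kcal/mol.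

In this class, with 367 steps counted, the shift has its median at -2.3 kcal/mol; -2.7 kcal/mol to -1.8 kcal/mol holds eight of ten; among those counted, this step lies inside that span.

On a further step of the class, the class's rule gives that step's reaction energy at B3LYP-D3(BJ)/def2-TZVP as the one at B3LYP-D3(BJ)/def2-SVP less 2.3 kcal/mol, usually to within 0.5 kcal/mol, as far as that span reaches from the median; the margin tells how well the one level can stand in for the other in this class, not how accurate either is.

On this step: -15.1 kcal/mol less 2.3 kcal/mol gives -17.4 kcal/mol, where B3LYP-D3(BJ)/def2-TZVP gives -17.7 kcal/mol, 0.3 kcal/mol away, inside the margin; without the median shift the two values lie 2.6 kcal/mol apart.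

How often such an estimate holds was counted on some computed cases of the class; for further cases it may hold less often.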